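When this ring gives up its nitrogen, does the substituted carbon let go of that nitrogen at the same pace as the methylene end? The step as drawn is `COC[C@@:6]1(C)[CH2:8][N:2]1[N:9]=O>>COC[C:6](C)=[CH2:8].O=[N+:9]=[N-:2]`. The step drawn here, read from left to right, is a cheletropic loss of nitrous oxide from an N-nitrosoaziridine.

The reactant carries a three-membered ring made of one nitrogen and two carbons. N2 is the ring nitrogen, and it also bears the nitroso group through N9. C6 is the substituted ring carbon, with a methyl group and a methoxymethyl group on it. C8 is a plain methylene end. Two bonds have to break, C6-N2 and C8-N2. In the products C6-C8 rises to a double bond, and so does N2-N9, while the oxygen stays on N9.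

So the open questions are plain ones. Does one ring bond go first, or do both go in one motion? Is there a stop on the way? Where does charge go as the ring opens? And what does the whole thing cost?

The starting ring has C6-N2 measuring 1.45 Å at the reactant end of the path and C8-N2 measuring 1.44 Å. The calculation locates a saddle point with a single imaginary frequency of 256i cm-1. Of the stretching of the two breaking bonds in the imaginary mode, C6-N2 makes up 84%. The optimised structure there has lengths of 2.05 Å for C6-N2 and 1.56 Å for C8-N2 at the transition state.

Lengths are one measure, and bond orders are the other. By bond order is meant the Wiberg bond order in the IAO basis, by charge the IAO charge, at B3LYP-D3(BJ)/def2-SVP. How far has each ring bond come? The saddle point has C6-N2 with a bond order of 0.36 at the transition state and C8-N2 with a bond order of 0.81. C6-N2 has covered 61% of the way to its product bond order, and C8-N2 has covered 15% of the way to its product bond order. The two bonds on their way to double bonds stand at C6-C8 with a bond order of 1.14 and N2-N9 with a bond order of 1.50. As for the sequence, along the path C6-N2 changes before C8-N2. Along the path the bonds change in one stage, and the saddle point is early.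

Now the charges, starting with the atom that leaves the ring. The calculation has N2 with a charge of -0.13 e at the reactant end of the path and N2 with a charge of -0.26 e at the transition state. The substituted carbon has C6 with a charge of 0.14 e at the reactant end of the path and C6 with a charge of 0.19 e at the transition state.

That leaves the cost, and for that the energies come in. Unless something else is named, an energy here is a free energy (harmonic, 1 M) at ωB97M-V/def2-TZVP on geometries from B3LYP-D3(BJ)/def2-SVP in the gas phase, and a barrier is counted from the reactant at its lowest located minimum. The climb to the saddle point comes out as a 22.5 kcal/mol barrier in free energy (harmonic, 1 M) above the reactant at its lowest located minimum at ωB97M-V/def2-TZVP//B3LYP-D3(BJ)/def2-SVP in the gas phase. Once the alkene and the nitrous oxide have separated, the step ends with a -32.8 kcal/mol reaction energy in free energy (harmonic, 1 M) between the separate, relaxed molecules of the two sides at ωB97M-V/def2-TZVP//B3LYP-D3(BJ)/def2-SVP in the gas phase.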